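The question: how high is the barrier of the step `CO[C:4]1=[N:5][C@H:6](c2c(F)c(F)c(F)c(F)c2F)[CH2:7]1>>CO[C:4](/[N:5]=[CH:6]\c1c(F)c(F)c(F)c(F)c1F)=[CH2:7]`, and from which starting point, at which level and in which medium does each quoted number apply?

In the reactant, C4 carries a methoxy group and is joined to N5 by a double bond. C6 carries a pentafluorophenyl group and one hydrogen, and C7 is a methylene carbon linking C4 and C6. The molecule holds a four-membered ring with one nitrogen atom. Comparing the two drawings, C7-C6 breaks. C7-C4 rises to a double bond, N5-C6 rises to a double bond, and C4-N5 drops to a single bond. The step drawn here, read from left to right, is a four-electron ring opening of a 1-azetine.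

Four questions are open. How high does the saddle point stand? From which zero is that height counted? What do other levels make of the same structures? Where does the step end?

Barriers are counted from the reactant at its lowest located minimum; unless something else is named they are given in electronic energy, in the gas phase, at ωB97M-V/def2-TZVP//B3LYP-D3(BJ)/def2-SVP. For this ring opening, the calculation has a barrier of 43.1 kcal/mol in electronic energy above the reactant at its lowest located minimum at ωB97M-V/def2-TZVP//B3LYP-D3(BJ)/def2-SVP in the gas phase.

From where is the count made? Only one molecule reacts here, so no separated partners enter. The minimum at the reactant end of the path is a starting point of its own. For that starting point, the calculation reports a barrier of 43.1 kcal/mol in electronic energy above the minimum at the reactant end of the path at ωB97M-V/def2-TZVP//B3LYP-D3(BJ)/def2-SVP in the gas phase.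

What happens when the structures stay fixed and the level of theory is exchanged? With the saddle point and the minima on both sides kept as optimised at B3LYP-D3(BJ)/def2-SVP, the barrier in electronic energy above the reactant at its lowest located minimum in the gas phase comes to 37.0 kcal/mol at B3LYP-D3(BJ)/def2-SVP, 38.8 kcal/mol at B3LYP/6-31G(d), 37.6 kcal/mol at B3LYP-D3(BJ)/6-31G(d), 41.2 kcal/mol at PBE0-D3(BJ)/def2-SVP and 43.1 kcal/mol at ωB97M-V/def2-TZVP. Each of these levels can then be set against the level of the geometry itself. Taking them in turn, in electronic energy in the gas phase, the change from B3LYP-D3(BJ)/def2-SVP to B3LYP/6-31G(d)//B3LYP-D3(BJ)/def2-SVP raises the barrier, counted from the reactant at its lowest located minimum, by 1.9 kcal/mol. Next, in electronic energy in the gas phase, the change from B3LYP-D3(BJ)/def2-SVP to B3LYP-D3(BJ)/6-31G(d)//B3LYP-D3(BJ)/def2-SVP moves the barrier, counted from the reactant at its lowest located minimum, by 0.6 kcal/mol, which counts as about the same. For the remaining comparison, in electronic energy in the gas phase, the change from B3LYP-D3(BJ)/def2-SVP to PBE0-D3(BJ)/def2-SVP//B3LYP-D3(BJ)/def2-SVP raises the barrier, counted from the reactant at its lowest located minimum, by 4.3 kcal/mol.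

Two solvents remain, each treated with two continuum models. With the first solvent, going from the gas phase to a conductor-like polarizable continuum model of acetonitrile at B3LYP-D3(BJ)/def2-SVP, in electronic energy, raises the barrier, counted from the reactant at its lowest located minimum, by 1.1 kcal/mol. In its second model, going from the gas phase to the SMD (solvation model based on density) continuum model of acetonitrile at B3LYP-D3(BJ)/def2-SVP, in electronic energy, raises the barrier, counted from the reactant at its lowest located minimum, by 1.9 kcal/mol. With the other solvent, going from the gas phase to a conductor-like polarizable continuum model of toluene at B3LYP-D3(BJ)/def2-SVP, in electronic energy, moves the barrier, counted from the reactant at its lowest located minimum, by 0.6 kcal/mol, which counts as about the same. In its second model, going from the gas phase to the SMD (solvation model based on density) continuum model of toluene at B3LYP-D3(BJ)/def2-SVP, in electronic energy, raises the barrier, counted from the reactant at its lowest located minimum, by 1.2 kcal/mol.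

Where does the step lead? The step shows a reaction energy in electronic energy between the minima at the two ends of the path at B3LYP-D3(BJ)/def2-SVP in the gas phase that comes to 5.5 kcal/mol. The step ends with a reaction energy in electronic energy between the minima at the two ends of the path at ωB97M-V/def2-TZVP//B3LYP-D3(BJ)/def2-SVP in the gas phase that comes to 11.3 kcal/mol.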